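The forecaster had the structures, the bonds that change, the level, the medium and the questions asked, and it had no number of the calculation. Every judgement below therefore begins from the drawing, which is this: `O=[C:5]1[CH:3]=[C:9](C(F)(F)F)[C@@H:4]1Cl>>O=[C:5]=[CH:3]/[C:9](C(F)(F)F)=[CH:4]\Cl`.

The step drawn here, read from left to right, is an electrocyclic ring opening of a cyclobutenone to a vinylketene.

The left side is a four-membered ring of C5, C3, C9 and C4. C5 carries the carbonyl oxygen, C4 carries the chlorine and one hydrogen, and C9 carries the trifluoromethyl group. C3 and C9 share the ring double bond. On the right side the ring is gone. One bond breaks, C5-C4, and none forms. C5-C3 rises to a double bond, which makes C5 the central carbon of the ketene. C9-C4 rises to a double bond as well, and C3-C9 drops to a single bond. The chlorine and the trifluoromethyl group stay on their carbons. What the drawing leaves open is how high the path climbs, how far C5-C4 stretches at the saddle point, and where that saddle point lies between the two ends.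

On the height, the forecaster began with the chlorine. It reasoned that a chlorine lone pair would mix best into the breaking bond if the chlorine rotated outward. It inferred from the product geometry that the chlorine would have to rotate inward on this path, and that this would push the barrier above that of the parent ring opening. The trifluoromethyl group on C9 was thought to be too remote to change the barrier by much. The ring carbonyl should assist the opening by accepting electron density into its pi system. The forecaster concluded that the inward penalty would roughly cancel that help, and it guessed a value for the barrier from that balance.

The forecaster expected C5-C4 at the saddle point to be stretched well past a normal single bond and still short of separation. It judged that the opening would be close to thermoneutral in electronic energy. It pictured the bond as partly gone and the twist as partly complete at that point, and it concluded that the transition state would be central.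

Now the calculation. The level is ωB97M-V/def2-TZVP//B3LYP-D3(BJ)/def2-SVP in the gas phase and the energies are given in electronic energy, unless something else is named; a barrier is counted from the reactant at its lowest located minimum. Two solvents enter first, each through two continuum models. Going from the gas phase to a conductor-like polarizable continuum model of toluene at B3LYP-D3(BJ)/def2-SVP, in electronic energy, moves the barrier, counted from the reactant at its lowest located minimum, by 0.9 kcal/mol, which counts as about the same. Under the second model, going from the gas phase to the SMD (solvation model based on density) continuum model of toluene at B3LYP-D3(BJ)/def2-SVP, in electronic energy, raises the barrier, counted from the reactant at its lowest located minimum, by 1.5 kcal/mol. For the other solvent, going from the gas phase to a conductor-like polarizable continuum model of acetonitrile at B3LYP-D3(BJ)/def2-SVP, in electronic energy, raises the barrier, counted from the reactant at its lowest located minimum, by 1.7 kcal/mol. Under its second model, going from the gas phase to the SMD (solvation model based on density) continuum model of acetonitrile at B3LYP-D3(BJ)/def2-SVP, in electronic energy, raises the barrier, counted from the reactant at its lowest located minimum, by 2.3 kcal/mol.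

The barrier itself remains to be stated. The barrier in electronic energy above the reactant at its lowest located minimum in the gas phase, always with the saddle point and the minima on both sides as optimised at B3LYP-D3(BJ)/def2-SVP, comes to 31.4 kcal/mol at B3LYP-D3(BJ)/def2-SVP, 32.5 kcal/mol at B3LYP/6-31G(d), 32.0 kcal/mol at B3LYP-D3(BJ)/6-31G(d), 35.3 kcal/mol at M06-2X/6-31G(d) and 34.4 kcal/mol at ωB97M-V/def2-TZVP. The blind forecast of 32.0 kcal/mol for the barrier in electronic energy above the reactant at its lowest located minimum at ωB97M-V/def2-TZVP//B3LYP-D3(BJ)/def2-SVP in the gas phase was 2.4 kcal/mol too low.

The step as a whole has a -7.1 kcal/mol reaction energy in electronic energy between the separate, relaxed molecules of the two sides at ωB97M-V/def2-TZVP//B3LYP-D3(BJ)/def2-SVP in the gas phase. At this level the opening is more downhill than the nearly thermoneutral step that the forecaster expected.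

The saddle point itself has a single imaginary frequency of 616i cm-1. Along the path the bonds change in one stage. The breaking bond stands at C5-C4 at 1.57 Å at the reactant end of the path and at C5-C4 at 2.14 Å at the transition state. The forecast of 2.10 Å for C5-C4 was 0.04 Å too short, which counts as a hit.

The electronic structure along the path comes next. Bond orders are Wiberg bond orders in the IAO basis and charges are IAO charges, at B3LYP-D3(BJ)/def2-SVP. The carbonyl carbon shows a charge of 0.38 e on C5 at the reactant end of the path and a charge of 0.42 e on C5 at the transition state. The chlorine-bearing carbon shows a charge of -0.15 e on C4 at the reactant end of the path and a charge of -0.24 e on C4 at the transition state.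

The breaking bond retains a bond order of 0.40 for C5-C4, and C5-C4 has covered 59% of the way to its product bond order. The other three changing bonds show a bond order of 1.30 for C5-C3, a bond order of 1.30 for C9-C4 and a bond order of 1.43 for C3-C9.

Where, then, does the saddle point lie between the two ends? The blind forecast that the transition state would be central holds: the saddle point is central.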